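Look with me at the groups on the reacting atoms in `COC(=O)[N-:2]/[N+:9](C)=[N:8]/C.CC(=O)O[CH:3]=[CH2:4]>>COC(=O)[N:2]1[N:9](C)[N:8](C)[CH2:4][C@@H:3]1OC(C)=O`. N2 carries the methyl ester group, and N8 and N9 each carry a methyl group. On the alkene, C3 bears the acetoxy group and C4 is a methylene end. In the left-hand molecule, N2 has a formal negative charge and N9 a formal positive one; the product shows neither.

What must change? Two bonds form, N8-C4 and N2-C3. N8-N9 drops to a single bond, and so does C4-C3. You can count the ring of the product on your fingers: N2, N9, N8, C4 and C3, five atoms.

The step drawn here, read from left to right, is a 1,3-dipolar cycloaddition of an azimine to an alkene.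

The transition state of this step has the exo shape. The saddle point and the minima on both sides were optimised at B3LYP-D3(BJ)/def2-SVP, and each other level you meet today is a single-point energy on those geometries. Two questions are open. How high is the barrier at the geometry's own level, and what do the other levels give for this same saddle point?

Now the energies: what follows is electronic energy at B3LYP-D3(BJ)/def2-SVP in the gas phase wherever nothing else is named, with each barrier counted from the separated molecules. For this step the calculation gives a barrier in electronic energy above the separated molecules at B3LYP-D3(BJ)/def2-SVP in the gas phase that comes to 3.9 kcal/mol. The two sides of the reaction are separated by a reaction energy of -50.1 kcal/mol in electronic energy between the separate, relaxed molecules of the two sides at B3LYP-D3(BJ)/def2-SVP in the gas phase.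

What do you get from another functional with another basis set? Take PBE0-D3(BJ)/def2-TZVP, whose single points give a barrier in electronic energy above the separated molecules at PBE0-D3(BJ)/def2-TZVP//B3LYP-D3(BJ)/def2-SVP in the gas phase that comes to 8.6 kcal/mol. The whole step then comes to a reaction energy of -50.2 kcal/mol in electronic energy between the separate, relaxed molecules of the two sides at PBE0-D3(BJ)/def2-TZVP//B3LYP-D3(BJ)/def2-SVP in the gas phase. For the shift, in electronic energy in the gas phase, the change from B3LYP-D3(BJ)/def2-SVP to PBE0-D3(BJ)/def2-TZVP//B3LYP-D3(BJ)/def2-SVP raises the barrier, counted from the separated molecules, by 4.8 kcal/mol.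

And the next functional? With ωB97X-D/6-311+G(d,p) the saddle point stands at a barrier in electronic energy above the separated molecules at ωB97X-D/6-311+G(d,p)//B3LYP-D3(BJ)/def2-SVP in the gas phase that comes to 10.3 kcal/mol. The two sides are now separated by a reaction energy of -53.3 kcal/mol in electronic energy between the separate, relaxed molecules of the two sides at ωB97X-D/6-311+G(d,p)//B3LYP-D3(BJ)/def2-SVP in the gas phase. As for the shift here, in electronic energy in the gas phase, the change from B3LYP-D3(BJ)/def2-SVP to ωB97X-D/6-311+G(d,p)//B3LYP-D3(BJ)/def2-SVP raises the barrier, counted from the separated molecules, by 6.4 kcal/mol.

One level remains, which keeps that functional and changes the basis set, and its single points give a barrier in electronic energy above the separated molecules at ωB97X-D/def2-TZVP//B3LYP-D3(BJ)/def2-SVP in the gas phase that comes to 13.2 kcal/mol. For the whole step you find a reaction energy of -50.1 kcal/mol in electronic energy between the separate, relaxed molecules of the two sides at ωB97X-D/def2-TZVP//B3LYP-D3(BJ)/def2-SVP in the gas phase. Last comes its shift: in electronic energy in the gas phase, the change from B3LYP-D3(BJ)/def2-SVP to ωB97X-D/def2-TZVP//B3LYP-D3(BJ)/def2-SVP raises the barrier, counted from the separated molecules, by 9.4 kcal/mol.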